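`C1CC[S:2]C1.C[CH2:8][F:6]`

The bond S2-C8 has to be made and the bond C8-F6 has to be broken in `C1CC[S:2]C1.C[CH2:8][F:6]>>C[CH2:8][S+:2]1CCCC1.[F-:6]`. The step drawn here, read from left to right, is a bimolecular alkylation of a sulfide by an alkyl halide to a sulfonium salt.

The sulfur partner, `C1CC[S:2]C1`, is a five-membered ring of four carbons and S2. On the left of the arrow S2 has two carbon neighbours and carries no formal charge. The other partner, `C[CH2:8][F:6]`, is an ethyl chain with F6 on its methylene carbon, C8, which also carries a methyl group and two hydrogens.

On the right of the arrow, `C[CH2:8][S+:2]1CCCC1` has three carbon neighbours on S2: two from the ring and C8. S2 now carries a formal positive charge. F6 stands alone as `[F-:6]`, with a formal negative charge. The ring is closed on both sides, with its four carbons and S2 in the same sequence, and the methyl group stays on C8. C8 holds four neighbours on each side of the arrow: F6 on the left, S2 in its place on the right. Both partners are neutral as drawn, and the right side holds a pair of opposite formal charges.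

The drawings leave open the heights along the path and the place of its top. Energies are given in electronic energy at B3LYP-D3(BJ)/ma-def2-SVP (with p functions on hydrogen) in a conductor-like polarizable continuum model of acetonitrile, unless something else is named, and a barrier is counted from the complex of the two partners; the geometries were optimised in that medium too. For the two changing bonds, the bond orders are of Wiberg's kind, in the IAO basis. The path runs in one stage.

How far apart are S2 and C8 on the climb, and how far is F6 from C8? In the calculation, at 2% of the stretch of the path in which the bonds change the electronic energy at B3LYP-D3(BJ)/ma-def2-SVP (with p functions on hydrogen) in a conductor-like polarizable continuum model of acetonitrile is 10.0 kcal/mol above the complex of the two partners, with S2-C8 at 2.82 Å (bond order 0.05), C8-F6 at 1.48 Å (0.78).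

How high is the top of the climb? Its height comes out as a 29.0 kcal/mol barrier in electronic energy above the complex of the two partners at B3LYP-D3(BJ)/ma-def2-SVP (with p functions on hydrogen) in a conductor-like polarizable continuum model of acetonitrile, beside a 36.2 kcal/mol barrier in electronic energy above the complex of the two partners at ωB97M-V/def2-TZVP//B3LYP-D3(BJ)/ma-def2-SVP (with p functions on hydrogen) in a conductor-like polarizable continuum model of acetonitrile.

Where on the path does the transition state lie? By the calculation, the transition state lies at 55% of the stretch of the path in which the bonds change. The two forming and breaking bonds have made 58% of their change in bond order at the transition state, on average: by that measure (under 40% early, over 60% late) it is central; where it lies on the way, in per cent of the stretch, is another measure.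

What do the bonds from C8 to S2 and to F6 look like at the midpoint of the stretch? Along the computed path, at 50% of the stretch of the path in which the bonds change the electronic energy at B3LYP-D3(BJ)/ma-def2-SVP (with p functions on hydrogen) in a conductor-like polarizable continuum model of acetonitrile is 28.8 kcal/mol above the complex of the two partners, with S2-C8 at 2.42 Å (bond order 0.42), C8-F6 at 1.98 Å (0.35). At 50% of that stretch the path is not yet at its end: the energy there lies 19.9 kcal/mol above the minimum at the product end of the path. For the step as a whole the calculation gives a reaction energy of 8.9 kcal/mol in electronic energy between the minima at the two ends of the path at B3LYP-D3(BJ)/ma-def2-SVP (with p functions on hydrogen) in a conductor-like polarizable continuum model of acetonitrile.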